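`CC(C)/[CH:8]=[S+:7]/[O-:2].CCOC(=O)[C:5]#[CH:1]`

The ring of atoms in which the bonds change has five members at the saddle point: C8, S7 and O2 from one molecule, C5 and C1 from the other. The step as drawn runs `CC(C)/[CH:8]=[S+:7]/[O-:2].CCOC(=O)[C:5]#[CH:1]>>CCOC(=O)[C:5]1=[CH:1][O:2][S:7][C@H:8]1C(C)C`. The step drawn here, read from left to right, is a 1,3-dipolar cycloaddition of a sulfine (a thiocarbonyl oxide) to an alkyne.

What does each molecule bring to that ring? The sulfine `CC(C)/[CH:8]=[S+:7]/[O-:2]` brings a chain of three atoms, C8, S7 and O2. C8 carries one hydrogen and an isopropyl group, and a double bond joins it to S7. S7 bears a formal positive charge. O2 is joined to S7 by a single bond and bears a formal negative charge. The alkyne `[CH:1]#[C:5]C(=O)OCC` brings its triple bond, C5-C1. C1 is the terminal carbon and carries one hydrogen. C5 carries the ethyl ester group, attached through the carbonyl carbon.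

Which new bonds are drawn? Two bonds form. C8-C5 joins the carbon of the sulfine to the ester-bearing carbon of the alkyne. O2-C1 joins the oxygen of the sulfine to the terminal carbon of the alkyne. The two ends of the three-atom chain thus each find one carbon of the alkyne, and a ring closes.

What becomes of the bonds that were already there? C8-S7 drops to a single bond. C5-C1 drops to a double bond. S7 and O2 stay joined by a bond drawn single on both sides, and the drawn product carries neither of the two formal charges. Nothing is drawn as broken: every atom of both molecules stays in the one product.

What stands at the end of the arrow? The product `CCOC(=O)[C:5]1=[CH:1][O:2][S:7][C@H:8]1C(C)C` holds a five-membered ring of one oxygen, one sulfur and three carbons. Going round it, the sequence is C5, C1, O2, S7, C8 and back to C5. The ring keeps C5-C1 as its double bond, with the ester group on C5 and a hydrogen on C1. C8 keeps its hydrogen and its isopropyl group and is now a stereocentre, drawn as one configuration. The new bond C8-C5 therefore links the carbon with the isopropyl group to the carbon with the ester group. O2 and S7 carry no substituent outside the ring.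

At B3LYP-D3(BJ)/def2-SVP in the gas phase: electronic energies, counted from the complex of the two partners; a bond's progress is the share made of its change in Wiberg bond order between the path's two ends. 14.2 kcal/mol is the barrier, -66.8 kcal/mol the reaction energy. The saddle point has C8-C5 at 2.40 Å (bond order 0.25) and O2-C1 at 1.96 Å (bond order 0.39).

29%: so far, on the mean, the two forming bonds have come at the saddle point; over 405 steps of the class, computed alike, the median is 30%, and the middle eight tenths run from 28% to 31%: this step lies at the lower edge of that span. Cut in two at their median reaction energy, -57.5 kcal/mol, these steps part so: the more downhill half has its saddle points at a median of 29%, the other half at 30%: in this class the two halves do not part clearly; this step is of the more downhill half. Its class beside two others computed alike, in the order of their median reaction energies; each gives that median and the median of how far the bonds have come at the saddle points: this step's own class, 405 steps: -57.5 kcal/mol, 30%; 43 steps of the kind a 4 pi electrocyclic ring closure of a pentadienyl cation: -19.5 kcal/mol, 29%; 46 steps of the kind a 1,3-shift of a silyl group from nitrogen to oxygen: +9.2 kcal/mol, 51%. The def2-SVP basis is too small for the bonds of oxidised sulfur. On the same geometries the more reliable ωB97M-V/def2-TZVP gives this step a barrier of 21.5 kcal/mol and a reaction energy of -56.3 kcal/mol. At ωB97M-V/def2-TZVP the median reaction energy for this step's class would be about -50 kcal/mol in place of -57.5 kcal/mol.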